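`C[C:1]([CH3:7])=[CH:5][CH-:3][N+:10]#[C:6]c1cccc(C#N)c1`

C6 carries a benzene ring, with a cyano group in the meta position, and is triply bonded to N10, which bears the positive formal charge. C3, next to N10, bears the negative formal charge and one hydrogen. C3 is joined to C5, which is doubly bonded to C1, and C1 holds two methyl groups, one of which is C7 with its hydrogen H7. The reaction as drawn is `C[C:1]([CH3:7])=[CH:5][CH-:3][N+:10]#[C:6]c1cccc(C#N)c1>>C[C:1](=[CH2:7])/[CH:5]=[CH:3]\[N:10]=[CH:6]\c1cccc(C#N)c1`.

As drawn, from left to right, this step is a [1,6] shift of hydrogen from a methyl group, cis to the dipole on the far carbon of the vinyl group, to the nitrile carbon of a C-vinyl nitrile ylide, giving a 2-azatriene.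

In the drawing, H7-C7 breaks and H7-C6 forms. C7-C1 rises to a double bond, C1-C5 drops to a single bond, C5-C3 rises to a double bond and N10-C6 drops from a triple to a double bond. The chain C7, C1, C5, C3, N10, C6 counts six atoms, and H7 moves from one end of it to the other. In the drawn product, C6 carries the former H7 and the ring, C7 is a methylene end on C1, and both formal charges are gone. The second methyl group stays on C1, and C5 and C3 each hold one hydrogen on both sides of the arrow.

The setting, unless another is named: electronic energy, B3LYP-D3(BJ)/def2-SVP, the gas phase, with a barrier measured from the minimum at the reactant end of the path. The bond orders are of Wiberg's kind, in the IAO basis.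

The atoms to look at are H7, C7 and C6. What lengths do H7-C6 and H7-C7 have at the opening of the stretch? At 1% of the stretch of the path in which the bonds change, the electronic energy at B3LYP-D3(BJ)/def2-SVP in the gas phase is 4.2 kcal/mol above the minimum at the reactant end of the path, with H7-C6 at 2.10 Å (bond order 0.05), H7-C7 at 1.11 Å (0.90).

Now the saddle point between the two ends of the path. Where does the transition state lie? The transition state lies at 61% of the stretch of the path in which the bonds change.

How high is the climb to it? The calculation puts it at a barrier of 10.3 kcal/mol at B3LYP-D3(BJ)/def2-SVP in the gas phase, in electronic energy, above the minimum at the reactant end of the path; beside it stands a barrier of 13.8 kcal/mol at ωB97M-V/def2-TZVP//B3LYP-D3(BJ)/def2-SVP in the gas phase, in electronic energy, above the minimum at the reactant end of the path.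

How far have H7-C7 and H7-C6 moved at the transition state? At the transition state the two forming and breaking bonds stand, on average, at 42% of their change in bond order; under 40% counts as early and over 60% as late, so it is central; the per cent of the stretch measures something else, the place on the way. Along the path the bonds change in one stage.

Beyond the transition state, the same three atoms come back into view: H7, C6 and C7. At 98% of the stretch of the path in which the bonds change, the electronic energy at B3LYP-D3(BJ)/def2-SVP in the gas phase is 5.7 kcal/mol below the minimum at the reactant end of the path, with H7-C6 at 1.10 Å (bond order 0.87), H7-C7 at 1.98 Å (0.05).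

The path goes on beyond the point at 98% of that stretch: the energy there is still 13.2 kcal/mol above the minimum at the product end of the path. The step carries a -18.9 kcal/mol reaction energy at B3LYP-D3(BJ)/def2-SVP in the gas phase, in electronic energy, between the minima at the two ends of the path.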